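The forecaster could see the structures, the bonds that change, the level of theory and the medium. It could see no number of the calculation: no energy, no length, no bond order. All it could work from was the drawing and what a drawing allows one to reason.

What is the drawing? The reaction as drawn is `[CH:9]#[N+:5][NH-:1].C[C:3]#[C:4]c1ccco1>>C[c:3]1[cH:9][n:5][nH:1][c:4]1-c1ccco1`. The step drawn here, read from left to right, is a 1,3-dipolar cycloaddition of a nitrile imine to an alkyne. Partner A is `[CH:9]#[N+:5][NH-:1]`, which bears N1, N5 and C9, and partner B is `C[C:3]#[C:4]c1ccco1`, which bears C3 and C4.

Which atoms are involved? Partner A is a chain of three heavy atoms, with C9 at one end, N5 in the middle and N1 at the other end. C9 and N1 each bear one hydrogen, N5 carries a positive formal charge and N1 a negative one. Partner B carries a methyl group on C3 and a furan ring on C4. C9 joins C3 and N1 joins C4, so a ring of five atoms closes: C3, C4, N1, N5 and C9. The product keeps the methyl group on C3 and the furan ring on C4, and N1 still bears its hydrogen.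

How high should the barrier be? The forecaster judged partner A small and highly reactive, and it expected that to keep the barrier low. It expected the methyl and furyl groups on partner B to add some cost. The forecaster concluded that the barrier should stand somewhat above that of the bare pair.

How should the two new bonds compare? The forecaster reasoned that the carbon end of partner A would bond more strongly. It thought the furyl group on C4 would reinforce the same ordering. C9-C3 should therefore stand clearly shorter than N1-C4 at the transition state.

What should the transition state look like? The forecaster expected a strongly exothermic step with a low barrier. It inferred that both forming bonds would still be long at the saddle point and that the transition state would be early.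

Now the calculation, and with it the energy. Unless the sentence names something else, read every energy as electronic energy at ωB97X-D/def2-TZVP on geometries from B3LYP-D3(BJ)/def2-SVP in the gas phase and every barrier as measured from the separated molecules. What does it cost to bring the two partners into the shape of the saddle point? The electronic distortion energy of partner A at B3LYP-D3(BJ)/def2-SVP in the gas phase, 10.1 kcal/mol, is larger than that of partner B, 8.2 kcal/mol. Against that cost stands an electronic interaction energy of -10.8 kcal/mol between the two distorted partners at the transition state at B3LYP-D3(BJ)/def2-SVP in the gas phase. The 10.1 kcal/mol of electronic energy to distort partner A, the 8.2 kcal/mol of electronic energy to distort partner B and the electronic interaction energy of -10.8 kcal/mol between them add up to the barrier of 7.5 kcal/mol in electronic energy above the separated molecules at B3LYP-D3(BJ)/def2-SVP in the gas phase. The barrier for the question above is a barrier of 13.0 kcal/mol in electronic energy above the separated molecules at ωB97X-D/def2-TZVP//B3LYP-D3(BJ)/def2-SVP in the gas phase. The blind forecast of 13.0 kcal/mol for the barrier in electronic energy above the separated molecules at ωB97X-D/def2-TZVP//B3LYP-D3(BJ)/def2-SVP in the gas phase came out exactly right, which counts as a hit.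

How long are the new bonds at the saddle point? On the carbon side, the optimised structure has C9-C3 measuring 2.33 Å at the transition state. The forecast of 2.18 Å for C9-C3 came out 0.15 Å too short, which counts as a hit. On the nitrogen side, the same structure has N1-C4 measuring 2.43 Å. The forecast of 2.45 Å for N1-C4 came out 0.02 Å too long, which counts as a hit.

Where do these bonds end up? The finished ring has C9-C3 measuring 1.42 Å at the product end of the path, with N1-C4 measuring 1.37 Å. For the step as a whole, the calculation arrives at a reaction energy of -109.0 kcal/mol in electronic energy between the separate, relaxed molecules of the two sides at ωB97X-D/def2-TZVP//B3LYP-D3(BJ)/def2-SVP in the gas phase.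

Where do the frontier orbitals lie? Partner A has the HOMO of partner A at -6.5 eV at B3LYP-D3(BJ)/def2-SVP and the LUMO of partner A at -0.7 eV at B3LYP-D3(BJ)/def2-SVP. Partner B has the HOMO of partner B at -5.9 eV at B3LYP-D3(BJ)/def2-SVP and the LUMO of partner B at -0.6 eV at B3LYP-D3(BJ)/def2-SVP. The gap from the HOMO of partner A to the LUMO of partner B at B3LYP-D3(BJ)/def2-SVP, 5.9 eV, is larger than the gap from the HOMO of partner B to the LUMO of partner A at B3LYP-D3(BJ)/def2-SVP, 5.2 eV.

Which way has charge moved at the saddle point? By bond order is meant the Wiberg bond order in the IAO basis, by charge the IAO charge, at B3LYP-D3(BJ)/def2-SVP. Partner A has given up 0.06 e of charge at the transition state, and partner B has taken up 0.06 e of charge at the transition state.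

How far has the path come at the saddle point? The path has a single stage. The new bonds show a C9-C3 bond order of 0.23 at the transition state and an N1-C4 bond order of 0.18. Inside the partners, the calculation has an N5-N1 bond order of 1.52, a C9-N5 bond order of 2.13 and a C3-C4 bond order of 2.47. C9-C3 stands at 17% of its change in bond order, and N1-C4 stands at 15% of its change in bond order. The two forming bonds have made 16% of their change in bond order on average. The balance between the two new bonds comes out as a synchronicity of 0.92 at the transition state. C9-C3 and N1-C4 are about equally far along at the transition state. The blind forecast that the transition state would be early holds: the saddle point is early.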